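A: Start from the reactant, `[H]/N=[C:3](/[NH2:8])[CH:4](C)[C:5]#N`. C3 is the amidine carbon: it bears an imino nitrogen with one hydrogen, the amino group N8, and C4. C4 bears a hydrogen, a methyl group and the cyano carbon C5.

B: And the products are `C[CH:4]=[C:3]=N` and `N#[C:5][NH2:8]`. What has to change to get there?

A: The amino nitrogen moves from C3 to the cyano carbon. N8-C5 forms. C3-N8 breaks and C4-C5 breaks. C4-C3, drawn single in the reactant, rises to a double bond in the product that keeps the methyl group.

B: Then the reacting atoms are C3, C4, C5 and N8. How are they arranged at the saddle point?

A: They form a ring of four atoms there. The saddle point and the minima on both sides of it were optimised at B3LYP-D3(BJ)/def2-SVP in the gas phase; the other levels are single points on those structures.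

B: Two questions, then. How high is the barrier for this exchange, and how does the number differ between the levels?

A: The convention comes before any number: energies are given in electronic energy at B3LYP-D3(BJ)/def2-SVP in the gas phase, unless something else is named, and a barrier is counted from the minimum at the reactant end of the path.

B: Fine. The barriers, with the level of the geometries leading.

A: For this saddle point, the barrier in electronic energy above the minimum at the reactant end of the path in the gas phase, always with the saddle point and the minima on both sides as optimised at B3LYP-D3(BJ)/def2-SVP, comes to 92.1 kcal/mol at B3LYP-D3(BJ)/def2-SVP, 95.8 kcal/mol at M06-2X/def2-TZVP and 96.5 kcal/mol at ωB97M-V/def2-TZVP.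

B: And the energy between the two ends of the path, level by level?

A: The level of the geometries yields a reaction energy of 32.6 kcal/mol in electronic energy between the minima at the two ends of the path at B3LYP-D3(BJ)/def2-SVP in the gas phase. The next single point has a reaction energy of 34.1 kcal/mol in electronic energy between the minima at the two ends of the path at M06-2X/def2-TZVP//B3LYP-D3(BJ)/def2-SVP in the gas phase. The third level puts it at a reaction energy of 35.5 kcal/mol in electronic energy between the minima at the two ends of the path at ωB97M-V/def2-TZVP//B3LYP-D3(BJ)/def2-SVP in the gas phase.

B: Now the shifts of the barrier against the level of the geometries, in the same order.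

A: For the second level, set against B3LYP-D3(BJ)/def2-SVP, M06-2X/def2-TZVP//B3LYP-D3(BJ)/def2-SVP raises the barrier, counted from the minimum at the reactant end of the path, by 3.7 kcal/mol, both in electronic energy in the gas phase.

B: And the third?

A: There, set against B3LYP-D3(BJ)/def2-SVP, ωB97M-V/def2-TZVP//B3LYP-D3(BJ)/def2-SVP raises the barrier, counted from the minimum at the reactant end of the path, by 4.4 kcal/mol, both in electronic energy in the gas phase.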